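Look first at what sits on the reacting atoms of `CC(C)O[C@@H:9]([CH2:1][CH:7]=[CH2:3])[CH:6]=[CH2:2]`. C9 carries an isopropoxy group through its oxygen, and it is also joined to the methylene C1 and to the vinyl carbon C6. C6 is double-bonded to the terminal carbon C2. On the other arm, C1 leads to C7, which is double-bonded to the terminal carbon C3. What has to happen to reach `CC(C)O/[CH:9]=[CH:6]/[CH2:2][CH2:3][CH:7]=[CH2:1]`? C3-C2 forms and C1-C9 breaks. C7-C1 rises to a double bond and so does C9-C6. C3-C7 drops to a single bond, and C6-C2 drops to a single bond as well. At the transition state the reacting atoms form a ring of six atoms, in the chair shape.

What would you say about the energies with only these drawings in hand? The forecaster reasoned that the alkoxy oxygen on C9 would weaken the breaking bond by feeding electron density into the developing allylic fragment. It reasoned that the oxygen lone pair would begin to conjugate with the new double bond at C9, so the barrier should come out under that of a plain diene of this type. For the reaction energy, the forecaster argued that a terminal alkene would be traded for a disubstituted one conjugated with oxygen, so the step should release energy. It thought that the release would stay limited, since no ring opens and no carbonyl group is made.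

Now you need a convention: energies are given in electronic energy at ωB97M-V/def2-TZVP//B3LYP-D3(BJ)/def2-SVP in the gas phase, unless something else is named, and a barrier is counted from the reactant at its lowest located minimum. For this saddle point the calculation finds a barrier in electronic energy above the reactant at its lowest located minimum at ωB97M-V/def2-TZVP//B3LYP-D3(BJ)/def2-SVP in the gas phase that comes to 39.2 kcal/mol. On the height of the barrier: the blind forecast of 29.0 kcal/mol for the barrier in electronic energy above the reactant at its lowest located minimum at ωB97M-V/def2-TZVP//B3LYP-D3(BJ)/def2-SVP in the gas phase lies 10.2 kcal/mol under the calculated value. The two sides of the step are separated by a reaction energy of -2.1 kcal/mol in electronic energy between the separate, relaxed molecules of the two sides at ωB97M-V/def2-TZVP//B3LYP-D3(BJ)/def2-SVP in the gas phase. The blind forecast of -7.0 kcal/mol for the reaction energy in electronic energy between the separate, relaxed molecules of the two sides at ωB97M-V/def2-TZVP//B3LYP-D3(BJ)/def2-SVP in the gas phase lies 4.9 kcal/mol under the calculated value.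

Is that one barrier the only number you can quote for this saddle point? You can walk through the kinds of energy in turn. Zero-point energy is the vibrational energy that a molecule keeps even in its lowest vibrational state. Adding it, going from electronic energy to electronic energy with zero-point energy at B3LYP-D3(BJ)/def2-SVP in the gas phase moves the barrier, counted from the reactant at its lowest located minimum, by 0.6 kcal/mol, which counts as about the same. The next stop is enthalpy: going from electronic energy to enthalpy at B3LYP-D3(BJ)/def2-SVP in the gas phase lowers the barrier, counted from the reactant at its lowest located minimum, by 1.3 kcal/mol. Then comes the harmonic free energy, where going from electronic energy to free energy (harmonic, 1 atm) at B3LYP-D3(BJ)/def2-SVP in the gas phase raises the barrier, counted from the reactant at its lowest located minimum, by 1.3 kcal/mol. With the standard state changed you have a barrier in free energy (harmonic, 1 M) above the reactant at its lowest located minimum at ωB97M-V/def2-TZVP//B3LYP-D3(BJ)/def2-SVP in the gas phase that comes to 40.5 kcal/mol. And how are the low modes handled? Treating them after Grimme leaves you with a barrier in free energy (low modes after Grimme, 1 atm) above the reactant at its lowest located minimum at ωB97M-V/def2-TZVP//B3LYP-D3(BJ)/def2-SVP in the gas phase that comes to 39.8 kcal/mol.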